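At the reactant end of the path every bond still stands as drawn, and the whole step reads `O=[N+]([O-])c1cccc(-[c:9]2[o:1][c:4](=O)[s:5][n:3]2)c1>>O=[C:4]=[O:1].O=[N+]([O-])c1cccc([C:9]#[N+:3][S-:5])c1`. The reactant, `O=[c:4]1[o:1][c:9](-c2cccc([N+](=O)[O-])c2)[n:3][s:5]1`, is a five-membered heterocycle with two carbons, one oxygen, one sulfur and one nitrogen in its ring. Going round the ring, O1 is bonded to C4 and to C9, C4 to S5, S5 to N3, and N3 back to C9. As drawn, from left to right, this step is a loss of carbon dioxide from a 1,3,4-oxathiazol-2-one to a nitrile sulfide.

C4 bears an exocyclic carbonyl oxygen beside its two ring neighbours, so it is a carbonyl carbon set between an oxygen and a sulfur. C9 bears the aryl group: a phenyl ring joined to C9 by a carbon-carbon bond, with a nitro group in the meta position to that link. O1, N3 and S5 carry no substituent; each of them has its two ring neighbours and nothing else.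

Two bonds break in this step: C9-O1 and S5-C4. Both are ring bonds, so the ring comes apart into two fragments. One fragment holds C4, O1 and the carbonyl oxygen, and it leaves as carbon dioxide, `O=[C:4]=[O:1]`, in which C4-O1 rises to a double bond. The other fragment holds C9, N3 and S5 with the aryl group still on C9, and it is the nitrile sulfide `O=[N+]([O-])c1cccc([C:9]#[N+:3][S-:5])c1`, an open chain in which C9-N3 rises to a triple bond. As drawn, N3 has a formal positive charge and S5 a formal negative charge in that product, while the reactant ring is drawn without charges. The nitro group keeps its own formal charges on both sides of the arrow and takes part in none of the listed bond changes. Four of the five ring bonds thus change, and the fifth joins N3 and S5 on both sides of the arrow.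

Counted from the minimum at the reactant end of the path, the energies are electronic, at B3LYP-D3(BJ)/def2-SVP in the gas phase; how far a bond has come is measured by the share made of its change in Wiberg bond order from end to end of the path. This step's barrier is 35.2 kcal/mol and its reaction energy +9.0 kcal/mol. The saddle point has C9-O1 at 2.04 Å (bond order 0.28) and S5-C4 at 2.22 Å (bond order 0.50). The 201 steps of its class, computed alike, have a median of 62% for how far the two breaking bonds have come at the saddle point, and eight of ten lie between 61% and 63%; here it is 63% on the mean: this step lies at the upper edge of that span, within a point of its end. Up to a reaction energy of +8.4 kcal/mol, their median, these steps make up the less uphill half, with saddle points at a median of 62%; the other half at 62%: within a point of each other: in this class the two halves do not part; this step is of the more uphill half. Over 154 classes computed alike the classes' saddle points lie at a median of 26% in the most downhill third of the classes, by their median reaction energies (-108.0 kcal/mol to -35.0 kcal/mol), of 39% in the middle third and of 51% in the third at the uphill end (-10.0 kcal/mol to +38.3 kcal/mol); this step's class, at +8.4 kcal/mol, stands in the last third; for related steps textbooks know this direction, the more downhill the earlier the saddle point, as the Hammond postulate. Over the steps of this step's class the bond in C9-O1's place is the further along at the saddle point in 100 of every 100, the one in S5-C4's place in 0; in 0 the two are level or no call can be made; in this step C9-O1 is the further along. A next step of this step's class has one point to allow for around the class's median: eight of ten or more of its steps keep within that. On the same geometries the more reliable ωB97M-V/def2-TZVP gives this step a barrier of 43.3 kcal/mol and a reaction energy of +18.5 kcal/mol. At ωB97M-V/def2-TZVP the median reaction energy for this step's class would be about +17 kcal/mol in place of +8.4 kcal/mol.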